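Begin with what the forecaster had in front of it: the structures, the bonds that change, the level, the medium and the question asked, and no number of the calculation. You stand where it stood. Here is the step: `O=c1o[cH:1][cH:5][cH:9][cH:3]1.COC(=O)[C:7](F)=[CH2:4]>>COC(=O)[C@@:7]1(F)[C@@H:1]2OC(=O)[C@@H:3]([CH:9]=[CH:5]2)[CH2:4]1`. As drawn, from left to right, this step is a Diels-Alder reaction of a 2-pyrone with an alkene. Partner A is `O=c1[cH:3][cH:9][cH:5][cH:1]o1`, which bears C1, C3, C5 and C9, and partner B is `[CH2:4]=[C:7](F)C(=O)OC`, which bears C4 and C7.

Read the labels off the drawing. C1 sits next to the ring oxygen, C3 sits next to the ring carbonyl carbon, and C5 and C9 lie between them. On partner B, C4 is a bare methylene end, while C7 carries the fluorine and the ester group. Two bonds form, C3-C4 and C1-C7. C4-C7 drops to a single bond, and C9-C5 rises to a double bond.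

What does a forecaster make of that? It expected the two new bonds to be quite unequal. The forecaster reasoned that the unsubstituted end C4 should attack C3 and that C3 should carry the larger diene coefficient. It expected C3-C4 to be well advanced at the transition state. The forecaster judged C7 electronically poor because it carries both the fluorine and the ester group. It expected C1-C7 to lag well behind. The forecaster concluded that a transition state with one bond advanced and the other loosely engaged should count as central. And how high should the step be? The forecaster reasoned that partner A would have to sacrifice its ring stabilization and that this should cost more than for a plain diene. It expected the activated partner B and the polarized bond formation to compensate.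

Now the calculation. The saddle point carries a single imaginary frequency of 514i cm-1. Start with the bond at C3, where the optimised structure has a C3-C4 distance of 2.08 Å at the transition state. The forecast of 2.10 Å for C3-C4 is 0.02 Å longer than the calculated value and counts as a hit. And the other new bond? Here the same structure shows a C1-C7 distance of 2.28 Å. The forecast of 2.65 Å for C1-C7 is 0.37 Å longer than the calculated value. How far are those distances from their final values? The path ends on a C3-C4 distance of 1.56 Å at the product end of the path and a C1-C7 distance of 1.55 Å.

Which frontier pairing has the narrower gap? The gap from the HOMO of partner B to the LUMO of partner A at B3LYP-D3(BJ)/def2-SVP, 5.7 eV, is larger than the gap from the HOMO of partner A to the LUMO of partner B at B3LYP-D3(BJ)/def2-SVP, 5.2 eV. To follow charge and bonds along the path you need a measure: bond orders are Wiberg bond orders in the IAO basis and charges are IAO charges, at B3LYP-D3(BJ)/def2-SVP. And the charge on each partner? Partner A has given up 0.06 e of charge at the transition state, and partner B has taken up 0.06 e of charge at the transition state.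

Look next at the old framework, where the saddle point has C4-C7 with a bond order of 1.37 at the transition state, C3-C9 with a bond order of 1.31 and C5-C1 with a bond order of 1.36. The new bonds come in at C3-C4 with a bond order of 0.47 and C1-C7 with a bond order of 0.31. How far is that along the way? C3-C4 has covered 48% of the way to its product bond order, and C1-C7 has covered 33% of the way to its product bond order. The two forming bonds have made 41% of their change in bond order on average, with a synchronicity of 0.81 at the transition state. Along the path the bonds change in one stage. The blind forecast that the transition state would be central holds: the saddle point is central.

That leaves the energy. Unless something else is named, an energy here is an electronic energy at ωB97M-V/def2-TZVP on geometries from B3LYP-D3(BJ)/def2-SVP in the gas phase and a barrier is counted from the complex of the two partners. The step comes with a reaction energy of -23.7 kcal/mol at ωB97M-V/def2-TZVP//B3LYP-D3(BJ)/def2-SVP in the gas phase, in electronic energy, between the minima at the two ends of the path. The climb to the saddle point comes out as a barrier of 25.7 kcal/mol at ωB97M-V/def2-TZVP//B3LYP-D3(BJ)/def2-SVP in the gas phase, in electronic energy, above the complex of the two partners. The blind forecast of 23.0 kcal/mol for the barrier in electronic energy above the complex of the two partners at ωB97M-V/def2-TZVP//B3LYP-D3(BJ)/def2-SVP in the gas phase lies 2.7 kcal/mol under the calculated value.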